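What did the forecaster have in front of it, and what was withheld? It had the drawn structures, the list of bonds that change, and the level and medium. It had no number from the calculation. The reactant is `CN(C)CC#N`, with labels `C[N:7]([CH3:1])[CH2:8]C#N`. The nitrogen N7 carries a methyl group whose carbon is C1 and a methylene group whose carbon is C8, and C8 also bears the cyano group. In the step, C1-H1 breaks, C8-H8 breaks, and H1-H8 forms. What remains is `[CH2-:1][N+:7](C)=[CH:8]C#N`, drawn with a positive N7 and a negative C1, beside dihydrogen. The reacting atoms form a ring of five at the transition state.

How would one reason from that alone? The forecaster reasoned that two strong bonds from carbon to hydrogen would have to be given up against a single new bond. It reasoned that no bond between the two carbons would pay any of this back. It expected poor overlap in the bent five-membered array, and it expected a very costly climb. The forecaster thought that the cyano group would weaken C8-H8 only somewhat. The forecaster judged that a charge-separated product would cost much energy, so that the transition state should look like the product. It therefore expected a stretched C8-H8 and an H1-H8 distance close to that of free dihydrogen.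

What has to be known first is the geometry at the saddle point. The calculation gives lengths of 0.94 Å for H1-H8 and 1.64 Å for C1-H1 and 1.72 Å for C8-H8 at the transition state. For reference, the starting values are C1-H1 measuring 1.11 Å at the reactant end of the path and C8-H8 measuring 1.12 Å, and the calculation ends with H1-H8 measuring 0.76 Å at the product end of the path. Is this a true saddle point of the right motion? It shows a single imaginary frequency of 977i cm-1, and C1-H1 makes up 41% of the stretching of the three forming and breaking bonds in the imaginary mode.

Distances alone do not say how far a bond has changed. A convention is needed: charges are IAO charges and bond orders are Wiberg bond orders in the IAO basis, at B3LYP-D3(BJ)/def2-SVP. With it, the calculation finds that on average the three forming and breaking bonds stand at 62% of their change in bond order at the transition state. Between the two bonds to carbon, C8-H8 and C1-H1 are about equally far along at the transition state. What of the bond from N7 to C1? The calculation gives N7-C1 with a bond order of 1.31 at the transition state. Does the path pause anywhere? According to the calculation, the path has a single stage.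

Now the energy, and again a convention comes in front of it: the level is ωB97M-V/def2-TZVP//B3LYP-D3(BJ)/def2-SVP in the gas phase and the energies are given in electronic energy, unless something else is named; a barrier is counted from the minimum at the reactant end of the path. The calculation gives a barrier of 68.7 kcal/mol in electronic energy above the minimum at the reactant end of the path at ωB97M-V/def2-TZVP//B3LYP-D3(BJ)/def2-SVP in the gas phase. How much hangs on the functional? In the calculation, on this one geometry the barrier in electronic energy above the minimum at the reactant end of the path in the gas phase comes to 61.2 kcal/mol at B3LYP-D3(BJ)/def2-SVP, 68.8 kcal/mol at M06-2X/def2-TZVP and 68.7 kcal/mol at ωB97M-V/def2-TZVP. The other end of the path lies at a reaction energy of 52.2 kcal/mol in electronic energy between the minima at the two ends of the path at ωB97M-V/def2-TZVP//B3LYP-D3(BJ)/def2-SVP in the gas phase.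

The guesses can now be taken one at a time. On the height of the climb: the blind forecast of 92.0 kcal/mol for the barrier in electronic energy above the minimum at the reactant end of the path at ωB97M-V/def2-TZVP//B3LYP-D3(BJ)/def2-SVP in the gas phase came out 23.3 kcal/mol too high. On the new bond: the blind forecast of 0.93 Å for H1-H8 at the transition state came out 0.01 Å too short, which counts as a hit. On the bond at the carbon with the cyano group: the forecast of 1.55 Å for C8-H8 came out 0.17 Å too short. On the place of the saddle point along the path: the blind forecast that the transition state would be late holds: this is a late transition state.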